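Look at the labels in `N#CC1C[O:4][CH2:7]1>>[H][H].N#C[C@H]1C[O+:4]=[C-:7]1`: H7a-H7b has to be made, and C7-H7a and C7-H7b have to be broken. A class means here the same pattern of bonds that form, break or change their order, between the same elements; its members are steps of two public data sets, computed anew.

What are you looking at on the left? The reactant is an oxetane, a four-membered ring of three carbons and one oxygen, O4, with a cyano group on one ring carbon. Walk round the ring and you meet O4, then C7, then the carbon that bears the cyano group and one hydrogen, then an unlabelled methylene carbon that closes back onto O4. So C7 is itself a methylene carbon: it is bonded to O4, to the carbon with the cyano group, and to the two hydrogens H7a and H7b. The cyano group and the unlabelled methylene carbon carry none of the bonds that change.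

How many bonds are involved, then? Two bonds break, C7-H7a and C7-H7b, and both belong to the same carbon. One bond forms, H7a-H7b, between the two hydrogens that C7 gives up, and that makes dihydrogen the second product. O4-C7 rises to a double bond. The organic product keeps its four-membered ring, and in it O4 bears a formal positive charge, while C7 bears a formal negative charge and no hydrogen. The two formal charges cancel, so this product is neutral overall as drawn.

And what do you find at the saddle point? There, three of the four named atoms, C7, H7a and H7b, form a ring, and O4-C7 lies outside it.

Both barriers are electronic energies in the gas phase, counted from the minimum at the reactant end of the path, on geometries from B3LYP-D3(BJ)/def2-SVP. The barrier of this step: 89.6 kcal/mol at B3LYP/def2-SVP; 88.8 kcal/mol at B3LYP-D3(BJ)/def2-SVP; the move, -0.8 kcal/mol. Over 75 steps of the class, computed alike, that change has a median of -0.7 kcal/mol; its middle eight tenths run from -0.9 kcal/mol to -0.5 kcal/mol: this step lies inside that span. What to allow for on a next step of this class computed alike: 0.2 kcal/mol around the barrier at B3LYP/def2-SVP with the class's median added, as in eight of ten or more of these steps. For this step too the sum came within the allowance: 88.9 kcal/mol, 0.1 kcal/mol from its barrier at B3LYP-D3(BJ)/def2-SVP; without the median added the miss is 0.8 kcal/mol; this step is one of the 75 steps counted.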